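Here is the reaction as drawn, and you can read the groups at its reacting atoms straight off it: `CCO[C:7](C)=[O:8].[H][H]>>CCO[CH:7](C)[OH:8]`.

A carbon-hydrogen bond forms, a hydrogen-oxygen bond forms, a hydrogen-hydrogen bond breaks and a carbon-oxygen double bond becomes a single bond: this pattern the step shares with the other members of its class, steps that start from two molecules, all from a public data set, all recomputed at one level. In the steps of one class the same bonds change and the same ones share an atom; the members have at most 9 non-hydrogen atoms.

What do you have on the left? One molecule is ethyl acetate, an ester, and the other is molecular hydrogen, with Ha bonded to Hb. Where in the ester are the reacting atoms? They are in the carbonyl group, where C7 is the carbon and O8 the oxygen. Besides O8, C7 carries a methyl group and the oxygen of the ethoxy group. O8 is bonded to C7 alone and carries no hydrogen.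

Which bonds change, then? Ha-Hb breaks, and each of its hydrogens bonds to a different atom of the carbonyl group: C7-Hb forms at the carbon, O8-Ha forms at the oxygen, and C7-O8 drops to a single bond. What do the reacting atoms look like at the saddle point? There C7, O8, Ha and Hb form a ring of four atoms. And what is new in the product? C7 now bears Hb, and O8 bears Ha as a hydroxy group.

The two barriers told here count from the separated molecules; in this class two molecules meet at the saddle point; all at B3LYP-D3(BJ)/def2-SVP in the gas phase, the geometries and harmonic frequencies too. Zero-point energy is what a molecule's vibrations keep at absolute zero; a barrier takes in its change from starting point to saddle point. A correction of +1.8 kcal/mol leads from this step's barrier of 67.6 kcal/mol in electronic energy to 69.4 kcal/mol with zero-point energy. Among 44 steps of this class the correction runs from +1.1 kcal/mol to +3.0 kcal/mol in four cases of five, with +1.8 kcal/mol as its median; the step told here lies inside that range. Adding 1.8 kcal/mol to the electronic barrier of each of these steps gave the one with zero-point energy to within 1.2 kcal/mol in at least four cases in five: the margin to keep. On this step the rule predicts 69.4 kcal/mol, the calculation finds 69.4 kcal/mol, 0.0 kcal/mol away, inside the margin.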